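Bonds to make and break, read off this drawing: `CC(=O)N(C)[C@@H:7]1[CH2:1][C@H:9]2[CH:6]=[CH:11][C@@H:8]1[CH:10]=[CH:4]2>>CC(=O)N(C)[CH:7]=[CH2:1].[cH:9]1[cH:6][cH:11][cH:8][cH:10][cH:4]1`. The step drawn here, read from left to right, is a retro-Diels-Alder loss of an alkene from a bicyclooctadiene to an arene. C9-C1 and C8-C7 are the two bonds to break. No pair of atoms that starts unbonded ends up bonded, so there is no new connection to make; what has to be made is extra bond order between atoms already joined.

Start with the reactant. C8 and C9 are the bridgeheads, each with one hydrogen, and three two-carbon bridges join them. One bridge is C7 and C1, saturated. The other two are C6 and C11, double-bonded, and C10 and C4, double-bonded. C8 is bonded to C7, C11 and C10; C9 is bonded to C1, C6 and C4. The substituent stands on C7: a nitrogen carrying a methyl group and an acetyl group. C7 therefore has that nitrogen, one hydrogen, C1 and C8 as its four neighbours. C1 is a methylene with no substituent. C9-C1 joins a bridgehead to that methylene, and C8-C7 joins the other bridgehead to the carbon with the nitrogen, so the two breaking bonds differ as drawn. C7, C8 and C9 are drawn with defined stereochemistry.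

Now the bond orders. C7-C1 rises to a double bond. C9-C6, C9-C4, C11-C8 and C8-C10 gain double-bond character. C6-C11 and C10-C4, double bonds in the reactant, lose double-bond character.

New on the right are two molecules from one: benzene, a six-membered ring of C9, C6, C11, C8, C10 and C4 with one hydrogen on each carbon, and an alkene in which C7 bears the nitrogen and one hydrogen and C1 is a terminal methylene. The nitrogen keeps its methyl and acetyl groups, and no hydrogen changes carbon.

Counted from the reactant at its lowest located minimum; in this class one molecule passes through the saddle point; all at B3LYP-D3(BJ)/def2-SVP, geometries and harmonic frequencies too, as an ideal gas at 298.15 K and 1 atm. The Gibbs free energy of activation is the electronic barrier plus the changes in zero-point energy and thermal enthalpy, plus the entropy term, which is minus the temperature times the change in entropy. 25.6 kcal/mol in electronic energy, 23.0 kcal/mol in free energy: a correction of -2.6 kcal/mol. By itself the entropy term is -0.4 kcal/mol: on one molecule's way to the saddle point, translation and nearly all rotation stay as they were. 113 reactions of the class are counted: their median correction is -3.0 kcal/mol, and four of five run from -3.4 kcal/mol to -2.7 kcal/mol; here it lies over that range. What to try on a further reaction of the class: take off 3.0 kcal/mol, allow a margin of 0.4 kcal/mol; at least four cases in five stayed inside that. For this reaction the median correction gives 22.6 kcal/mol, the computed barrier 23.0 kcal/mol: a gap of 0.4 kcal/mol, inside the margin; the margin is the longer of that range's two sides from the median, so a reaction beyond the end nearer the median can still lie inside it.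

How often such an estimate holds was counted on some computed cases of the class; for further cases it may hold less often.

B3LYP-D3(BJ)/def2-SVP puts this step's electronic barrier too low: on the same geometries ωB97M-V/def2-TZVP gives 32.9 kcal/mol.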